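A: How high is the barrier of the step `Fc1c(F)c(F)c([C:9]2=[CH:6][C@@H:8]3O[C@H:5]2[CH:2]=[CH:3]3)c(F)c1F>>Fc1c(F)c(F)c(-[c:9]2[cH:6][cH:8]o[cH:5]2)c(F)c1F.[CH:3]#[CH:2]`, and which of the several numbers quoted for one saddle point is it?

B: Start with the bonds. Two bonds break, C8-C3 and C5-C2, and no new bond forms. C2 and C3 leave as `[CH:3]#[CH:2]`, and C2-C3 rises to a triple bond. In the ring left behind, C8-C6 and C9-C5 gain double-bond character, and C6-C9 drops to a single bond. The oxygen stays joined to C5 and C8, and the pentafluorophenyl group stays on C9, which gives `Fc1c(F)c(F)c(-c2ccoc2)c(F)c1F`. The step drawn here, read from left to right, is a retro-Diels-Alder loss of an alkyne from a 7-oxanorbornadiene to a furan.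

So what is open? How high does the saddle point stand above the reactant? Does that height stay put when we change the kind of energy? What happens to it when we change the level of theory on the same geometries? And where does the other end of the path lie?

We need a convention for the first number: the level is ωB97M-V/def2-TZVP//B3LYP-D3(BJ)/def2-SVP in the gas phase and the energies are given in electronic energy, unless something else is named; a barrier is counted from the reactant at its lowest located minimum. On that convention, the calculation finds a barrier in electronic energy above the reactant at its lowest located minimum at ωB97M-V/def2-TZVP//B3LYP-D3(BJ)/def2-SVP in the gas phase that comes to 41.5 kcal/mol.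

Now go through the kinds of energy, one term at a time. Zero-point energy is the vibrational energy that a molecule keeps even at absolute zero. With that term included, the step has a barrier in electronic energy with zero-point energy above the reactant at its lowest located minimum at ωB97M-V/def2-TZVP//B3LYP-D3(BJ)/def2-SVP in the gas phase that comes to 38.3 kcal/mol. For the shift itself, going from electronic energy to electronic energy with zero-point energy at B3LYP-D3(BJ)/def2-SVP in the gas phase lowers the barrier, counted from the reactant at its lowest located minimum, by 3.2 kcal/mol.

Enthalpy comes next, with a barrier in enthalpy above the reactant at its lowest located minimum at ωB97M-V/def2-TZVP//B3LYP-D3(BJ)/def2-SVP in the gas phase that comes to 38.9 kcal/mol. Likewise, going from electronic energy to enthalpy at B3LYP-D3(BJ)/def2-SVP in the gas phase lowers the barrier, counted from the reactant at its lowest located minimum, by 2.6 kcal/mol.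

Then comes free energy, with a barrier in free energy (harmonic, 1 atm) above the reactant at its lowest located minimum at ωB97M-V/def2-TZVP//B3LYP-D3(BJ)/def2-SVP in the gas phase that comes to 37.9 kcal/mol. Here too, going from electronic energy to free energy (harmonic, 1 atm) at B3LYP-D3(BJ)/def2-SVP in the gas phase lowers the barrier, counted from the reactant at its lowest located minimum, by 3.7 kcal/mol.

Two settings remain inside free energy: the treatment of low modes and the standard state. The Grimme treatment gives a barrier in free energy (low modes after Grimme, 1 atm) above the reactant at its lowest located minimum at ωB97M-V/def2-TZVP//B3LYP-D3(BJ)/def2-SVP in the gas phase that comes to 37.9 kcal/mol. The other standard state gives a barrier in free energy (harmonic, 1 M) above the reactant at its lowest located minimum at ωB97M-V/def2-TZVP//B3LYP-D3(BJ)/def2-SVP in the gas phase that comes to 37.9 kcal/mol. Both settings at once give a barrier in free energy (low modes after Grimme, 1 M) above the reactant at its lowest located minimum at ωB97M-V/def2-TZVP//B3LYP-D3(BJ)/def2-SVP in the gas phase that comes to 37.9 kcal/mol.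

Now keep the geometries and change only the level. On the geometries optimised at B3LYP-D3(BJ)/def2-SVP, the saddle point's and those of the minima on both sides, the barrier in electronic energy above the reactant at its lowest located minimum in the gas phase comes to 36.6 kcal/mol at B3LYP-D3(BJ)/def2-SVP, 38.0 kcal/mol at M06-2X/def2-TZVP, 42.2 kcal/mol at PBE0-D3(BJ)/def2-SVP, 41.2 kcal/mol at PBE0-D3(BJ)/def2-TZVP and 41.5 kcal/mol at ωB97M-V/def2-TZVP.

Each of these levels can also be set against the level of the geometries. In electronic energy in the gas phase, the change from B3LYP-D3(BJ)/def2-SVP to M06-2X/def2-TZVP//B3LYP-D3(BJ)/def2-SVP raises the barrier, counted from the reactant at its lowest located minimum, by 1.3 kcal/mol. Next, in electronic energy in the gas phase, the change from B3LYP-D3(BJ)/def2-SVP to PBE0-D3(BJ)/def2-SVP//B3LYP-D3(BJ)/def2-SVP raises the barrier, counted from the reactant at its lowest located minimum, by 5.6 kcal/mol. And in electronic energy in the gas phase, the change from B3LYP-D3(BJ)/def2-SVP to PBE0-D3(BJ)/def2-TZVP//B3LYP-D3(BJ)/def2-SVP raises the barrier, counted from the reactant at its lowest located minimum, by 4.6 kcal/mol.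

That leaves the other end of the path. The step has a reaction energy of 14.0 kcal/mol in electronic energy between the minima at the two ends of the path at ωB97M-V/def2-TZVP//B3LYP-D3(BJ)/def2-SVP in the gas phase. The path also shows a reaction energy of 11.7 kcal/mol in electronic energy between the minima at the two ends of the path at B3LYP-D3(BJ)/def2-SVP in the gas phase.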